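`Cl[C:5]#[N+:2][O-:8].C[C:6](C(F)(F)F)=[O:1]`

Two new bonds to make here, C5-O1 and O8-C6, and nothing to cut outright: `Cl[C:5]#[N+:2][O-:8].C[C:6](C(F)(F)F)=[O:1]>>C[C@@:6]1(C(F)(F)F)[O:8][N:2]=[C:5](Cl)[O:1]1`. Three bonds already present end up with a different order: C5-N2, O1-C6 and O8-N2. The step drawn here, read from left to right, is a 1,3-dipolar cycloaddition of a nitrile oxide to a carbonyl group.

Going through the left side atom by atom, for when I reread this. The nitrile oxide is `[O-:8][N+:2]#[C:5]Cl`, a chain of chlorine, C5, N2 and O8. C5 carries the chlorine and has a triple bond to N2 as drawn. N2 has the formal plus charge. O8 has the formal minus charge and is terminal, attached to N2 alone. The other molecule is the ketone `C[C:6](=[O:1])C(F)(F)F`. Its carbonyl group is C6 double-bonded to O1, and C6 carries a methyl group and a trifluoromethyl group. There is no hydrogen on C6, and O1 has no other substituent.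

Now the pairing as drawn. C5, the carbon of the nitrile oxide, goes to the carbonyl oxygen: C5-O1 forms. O8, the oxygen of the nitrile oxide, goes to the carbonyl carbon: O8-C6 forms. The two ends of the chain C5, N2, O8 are thereby tied to the two ends of the carbonyl group, and the product is `C[C@@:6]1(C(F)(F)F)[O:8][N:2]=[C:5](Cl)[O:1]1`, a five-membered ring of O1, C5, N2, O8 and C6.

Reading the right side against the left: O1-C6 drops to a single bond. C5-N2 is drawn triple on the left and double on the right. O8-N2 is drawn single on both sides, and the formal charges on N2 and O8 are gone from the drawing. The chlorine stays on C5, which now sits in the ring between N2 and O1. The methyl and trifluoromethyl groups stay on C6, which now has two ring oxygens, O1 and O8, as well. Those four substituents are all different, which makes C6 a stereocentre, drawn with one configuration.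

At the saddle point the reacting atoms form a ring of five atoms. So the question to carry forward: how far have the two forming bonds come by then?

At B3LYP-D3(BJ)/def2-SVP in the gas phase: electronic energies, counted from the complex of the two partners; a bond's progress is the share made of its change in Wiberg bond order between the path's two ends. 12.3 kcal/mol up to the saddle point, -34.2 kcal/mol from end to end of the path. The saddle point in numbers: C5-O1 2.02 Å (bond order 0.26) and O8-C6 2.11 Å (bond order 0.28). There the two forming bonds have come 27% of their way on the mean; in its class, 50 steps computed alike, the median is 30% and eight of ten lie between 27% and 31%: this step lies at the lower edge of that span, within a point of its end. Cut in two at their median reaction energy, -28.4 kcal/mol, these steps part so: the more downhill half has its saddle points at a median of 29%, the other half at 31%: in this class the bonds have come less far at the saddle points of the more downhill steps; this step is of the more downhill half. Its class beside two others computed alike, in the order of their median reaction energies; each gives that median and the median of how far the bonds have come at the saddle points: 169 steps of the kind a retro-Diels-Alder loss of carbon dioxide from the bicyclic adduct of a 2-pyrone and an alkyne: -53.1 kcal/mol, 39%; this step's own class, 50 steps: -28.4 kcal/mol, 30%; 218 steps of the kind a [1,5]-sigmatropic shift of a silyl group around a cyclopentadiene ring: +1.8 kcal/mol, 51%. Eight of ten or more of the steps of this step's class keep within 3 points of its median; allow for as much on a next step of the class; less far the more downhill that next step is. On the same geometries the more reliable ωB97M-V/def2-TZVP gives this step a reaction energy of -43.5 kcal/mol. At ωB97M-V/def2-TZVP the median reaction energy for this step's class would be about -38 kcal/mol in place of -28.4 kcal/mol.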